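`CO/[CH:4]=[CH:3]/[CH:9]=[CH:1]/C.C[CH:5]=[O:7]>>CO[C@@H:4]1[CH:3]=[CH:9][C@H:1](C)[C@H:5](C)[O:7]1`

`C/[CH:1]=[CH:9]/[CH:3]=[CH:4]/CO.C[CH:5]=[O:7]>>C[C@H:1]1[CH:9]=[CH:3][C@@H:4](CO)[O:7][C@H:5]1C`

The two reactions shown share their class: either one, taken from left to right as drawn, is a hetero-Diels-Alder reaction of a diene with a heterodienophile.

Same in both members: the left-hand side holds acetaldehyde and a four-carbon diene chain, C1, C9, C3, C4, with a methyl group on C1. The right-hand side holds one molecule, a six-membered ring of five carbons and one oxygen, running C4, C3, C9, C1, C5, O7. Two bonds are there that the left-hand side lacks: C1-C5 is a new bond, and C4-O7 is a new bond. No bond is gone outright. Four bonds change their drawn order instead: C1-C9 drops to a single bond, C3-C4 drops to a single bond, C5-O7 drops to a single bond, and C9-C3 rises to a double bond. Now the one changed group, on C4: the methoxy member has a methoxy group there, bonded through its oxygen, and the hydroxymethyl member has a hydroxymethyl group there, bonded through its carbon. Note for later: on both sides the group stands directly on an atom whose bonds change. On the right-hand side C4 is the ring carbon bonded to O7. In the methoxy member C4 carries two oxygens; in the hydroxymethyl member it carries one oxygen and the group's carbon.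

Two reaction energies within 1.0 kcal/mol of each other are too close to call; otherwise the more negative one is named as the lower; the reaction energies compared are electronic ones, from the single level B3LYP-D3(BJ)/def2-SVP; for both members the reaction energy is taken between the separate, relaxed molecules of the two sides, right-hand side less left-hand side; the same structures, those optimised in the gas phase, are used in both media.

The methoxy member has a reaction energy of -24.6 kcal/mol in the gas phase, the hydroxymethyl member one of -26.6 kcal/mol: a difference of 2.0 kcal/mol, and the hydroxymethyl member lies lower.

In a conductor-like polarizable continuum model of acetonitrile the methoxy member shows a reaction energy of -21.1 kcal/mol, the hydroxymethyl member one of -22.3 kcal/mol: the hydroxymethyl member is lower in reaction energy by 1.2 kcal/mol.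

Run the hydroxymethyl member's reaction forwards and the methoxy member's backwards, on paper: the energy of that exchange is the hydroxymethyl member's reaction energy less the methoxy member's.

Between the gas phase and the conductor-like model of acetonitrile the shifts in reaction energy are +3.5 kcal/mol for the methoxy member, +4.3 kcal/mol for the hydroxymethyl member; the difference between the two changes by 0.8 kcal/mol, from -2.0 kcal/mol to -1.2 kcal/mol.

For 479 pairs from 470 reactions of the class, signs aside, the median is 2.1 kcal/mol for a reaction energy's shift and 0.6 kcal/mol for a difference's change, and 1.3 kcal/mol bounds the change in eight pairs out of ten; of 337 pairs with a lower member in the gas phase, that member is still the lower in the conductor-like model of acetonitrile in 318, the other one in 1, and the call is too close in 18; that count includes this pair.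

If the pair is a new one of this class, take the difference as it stands in the gas phase and use that value in the conductor-like model of acetonitrile: eight pairs out of ten stay within 1.3 kcal/mol; the lower member stays the lower in 318 of 337 pairs that can be ranked; the 0.6 kcal/mol of a difference compares with 2.1 kcal/mol for a reaction energy on its own: at least double; whether the continuum model is right in itself, these counts do not say.

For this pair the rule is off by 0.8 kcal/mol, a miss within the 1.3 kcal/mol that covers eight pairs in ten; the hydroxymethyl member stays the lower member, in the gas phase and in the conductor-like model of acetonitrile.

How often such an estimate holds was counted on some computed cases of the class; for further cases it may hold less often.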